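Bonds to break in `C/C(OC(C)(C)C)=[C:3]1/[CH2:1][C:5](=O)[O:6]1>>CC(OC(C)(C)C)=[C:3]=[O:6].O=[C:5]=[CH2:1]`: C1-C3 and C5-O6, with none to form.

The step drawn here, read from left to right, is a [2+2] cycloreversion of a 4-alkylidene beta-lactone to two ketenes.

The reactant, `C/C(OC(C)(C)C)=[C:3]1/[CH2:1][C:5](=O)[O:6]1`, has a four-membered ring made of C1, C3, O6 and C5. C1 is a methylene carbon linked to C3 and C5. C5 is the lactone carbonyl carbon: it holds an oxygen outside the ring by a double bond and is singly bonded to the ring oxygen O6. C3, bonded to O6 and C1, carries the alkylidene part, a double bond out of the ring to a carbon that bears a methyl group and a tert-butoxy group. The ketene `CC(=[C:3]=[O:6])OC(C)(C)C` takes C3 and O6: O6-C3 rises to a double bond, and C3 is the middle carbon of a chain of two double bonds running from the substituted carbon to O6. The ketene `[CH2:1]=[C:5]=O` takes C1 and C5 along with the carbonyl oxygen: C1-C5 rises to a double bond, and C5 stands between the methylene end C1 and that oxygen.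

One level serves throughout, B3LYP-D3(BJ)/def2-SVP, and the energies are electronic; each barrier stands above the reactant at its lowest located minimum; no structure was relaxed in a solvent model: each such model acts on the gas-phase geometries as they are. The barrier of this step is 48.3 kcal/mol in the gas phase, 46.1 kcal/mol in a conductor-like polarizable continuum model of toluene: the change of medium shifts the barrier by -2.2 kcal/mol. Among the steps counted for the class, 55 in all, the median shift of the barrier is -2.5 kcal/mol; eight of ten lie between -3.6 kcal/mol and -1.5 kcal/mol; this step, itself counted, lies within that span. Should a further step of the class come up, the estimate of the barrier in the conductor-like model of toluene is the value in the gas phase less 2.5 kcal/mol, the margin being 1.1 kcal/mol, the farthest that the span runs from its median; the margin tells how well the one medium's barrier can stand in for the other's, nothing on the continuum model's accuracy. For the step at hand, 48.3 kcal/mol less 2.5 kcal/mol gives 45.8 kcal/mol, beside 46.1 kcal/mol computed in the conductor-like model of toluene, so that 0.3 kcal/mol lies between the two, inside the margin; the barrier in the gas phase, left as it is, lies 2.2 kcal/mol from the value computed in the conductor-like model of toluene.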